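As drawn, a methylsulfonyl group and a methyl group sit on the two alkene carbons, while the two ends of the other molecule carry one hydrogen each: `[CH:5]#[N+:1][NH-:8].CS(=O)(=O)/[CH:7]=[CH:9]/C>>CS(=O)(=O)[C@H:7]1[CH:5]=[N:1][NH:8][C@@H:9]1C`. As drawn, from left to right, this step is a 1,3-dipolar cycloaddition of a nitrile imine to an alkene. The nitrile imine `[CH:5]#[N+:1][NH-:8]` is a chain of three heavy atoms, C5, N1 and N8. C5 carries one hydrogen and is joined to N1 by a triple bond. N1 bears the formal positive charge and has no hydrogen, and N8 bears the formal negative charge beside its hydrogen. The alkene `CS(=O)(=O)/[CH:7]=[CH:9]/C` is neutral, with its double bond between C7 and C9. C7 carries one hydrogen and the methylsulfonyl group, attached through sulfur; C9 carries one hydrogen and the methyl group. The double bond is drawn trans, with these two groups on opposite sides of it. Two bonds form, each joining an end of the chain to an alkene carbon: C5-C7 links C5 to the carbon bearing the sulfonyl group, and N8-C9 links N8 to the carbon bearing the methyl group. In the same step, C5-N1 drops to a double bond and C7-C9 drops to a single bond. N1-N8 is drawn as a single bond on both sides of the arrow. No bond is drawn as broken, and no atom leaves. The product `CS(=O)(=O)[C@H:7]1[CH:5]=[N:1][NH:8][C@@H:9]1C` is a neutral five-membered ring, new in having no formal charges and a carbon-nitrogen double bond inside the ring; C7 and C9 are now stereocentres. Gas phase, electronic energies, barriers from the complex of the two partners; the geometries come from B3LYP-D3(BJ)/def2-SVP. Counted from the separated molecules this step's barrier at B3LYP/def2-SVP is 5.2 kcal/mol: the two first bind to a complex 6.2 kcal/mol below them, and it is from that complex that the climb to the saddle point starts; so the barriers here count from it. One caution: in a basis of this size each partner borrows the other's basis functions once the two are close, which lowers the complex and the transition state by a few kcal/mol against the separated molecules (basis-set superposition). At B3LYP/def2-SVP this step's barrier is 11.4 kcal/mol, at B3LYP-D3(BJ)/def2-SVP 9.5 kcal/mol: a move by -1.9 kcal/mol. Eight of ten of the 285 steps of its class computed alike show a move between -3.2 kcal/mol and -1.2 kcal/mol, with a median of -2.2 kcal/mol: this step lies inside that span. A next step of this class computed alike: its barrier at B3LYP/def2-SVP plus the class's median, give or take 1.0 kcal/mol, is what to expect at B3LYP-D3(BJ)/def2-SVP: it held in eight of ten or more of these steps. This step's own sum, 9.2 kcal/mol, misses its barrier at B3LYP-D3(BJ)/def2-SVP by 0.3 kcal/mol: within the allowance; taken as it is, the barrier at B3LYP/def2-SVP misses that at B3LYP-D3(BJ)/def2-SVP by 1.9 kcal/mol; this step is one of the 285 steps counted.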